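`NC(=O)[C@@H:4]1[O:9][CH2:7]1`

What barrier does this ring-opening step of an amide-bearing epoxide have in two kinds of calculation, and what does that give for a next step of its class? The ring carbon C4 carries the carboxamide group, one hydrogen and the ring oxygen O9. Its ring neighbour C7 is a methylene end: it carries two hydrogens, one of them H7, and is bonded to O9 as well. The step as drawn is `NC(=O)[C@@H:4]1[O:9][CH2:7]1>>NC(=O)[CH2:4][O+:9]=[CH-:7]`. A class means here the same pattern of bonds that form, break or change their order, between the same elements; its members are steps of two public data sets, computed anew.

The reactant is an epoxide, a three-membered ring of two carbons and one oxygen, with a primary amide as its single substituent. The amide's carbonyl carbon is bonded directly to C4 and stands next to the reacting atoms, and the amide group keeps all its bonds in the drawn change. The reactant bears no formal charges, and C4 is drawn as a stereocentre. One bond forms and two break. The hydrogen H7 passes from one ring carbon to the other: C7-H7 breaks and C4-H7 forms. C4-C7 breaks as well, so the ring opens, and O9 stays bonded to both carbons. C7-O9 rises to a double bond. The product is an open chain with no ring left. C4 now bears two hydrogens, the former H7 among them, and is no longer a stereocentre; O9 bears a formal positive charge; the terminal carbon C7 bears a single hydrogen and a formal negative charge.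

On geometries from B3LYP-D3(BJ)/def2-SVP throughout: electronic energies in the gas phase, with barriers from the minimum at the reactant end of the path. -0.2 kcal/mol: by so much this step's barrier moves from B3LYP/def2-SVP, 81.3 kcal/mol, to B3LYP-D3(BJ)/def2-SVP, 81.1 kcal/mol. In its class, 223 steps computed alike, the same change comes to -0.3 kcal/mol in the median and to between -0.6 kcal/mol and +0.2 kcal/mol in eight of ten: this step lies inside that span. The class's median move, -0.3 kcal/mol, is small: what counts on a next step of this class computed alike is the allowance: the barrier at B3LYP/def2-SVP with the median added came within 0.5 kcal/mol of the barrier at B3LYP-D3(BJ)/def2-SVP in eight of ten or more of these steps. For this step the sum is 81.0 kcal/mol and the barrier at B3LYP-D3(BJ)/def2-SVP 81.1 kcal/mol: 0.1 kcal/mol apart, within the allowance; taken as it is, the barrier at B3LYP/def2-SVP misses that at B3LYP-D3(BJ)/def2-SVP by 0.2 kcal/mol; this step is itself among the 223 steps counted.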